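Start with what the drawing shows. In `Br[C:3]([CH:9]=[CH2:1])=[CH2:2]` a bromine sits on C3, an inner carbon of the four-carbon chain C1, C9, C3, C2; both ends, C1 and C2, are plain methylene carbons. In `CN(C)C(=O)[CH:5]=[CH2:8]` the dimethylamide group hangs on C5, and C8 is an unsubstituted methylene end. The product `CN(C)C(=O)[C@H:5]1[CH2:2][C:3](Br)=[CH:9][CH2:1][CH2:8]1` is a six-membered carbocycle. To get there, C1-C8 forms and C2-C5 forms. C1-C9, C3-C2 and C8-C5 each drop to a single bond, while C9-C3 rises to a double bond. So the bromine-bearing C3 ends up next to C2, which is joined to the amide-bearing C5.

What does the saddle point look like? The located structure has the reacting atoms in a ring of six, with the amide carbonyl s-cis to the C8-C5 double bond and the approach exo. Its geometry, and those of the minima on both sides, were optimised at B3LYP-D3(BJ)/def2-SVP in the gas phase.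

How high is the barrier, and counted from where? A number means nothing until its convention is fixed: barriers are counted from the separated molecules; unless something else is named they are given in electronic energy, in the gas phase, at B3LYP-D3(BJ)/def2-SVP. At the geometry's own level the step has an 8.8 kcal/mol barrier in electronic energy above the separated molecules at B3LYP-D3(BJ)/def2-SVP in the gas phase, and it comes with a reaction energy of -48.6 kcal/mol in electronic energy between the separate, relaxed molecules of the two sides at B3LYP-D3(BJ)/def2-SVP in the gas phase.

How far does that figure depend on the level that produced it? Take the other hybrid with the same basis set. A single point there yields a 7.0 kcal/mol barrier in electronic energy above the separated molecules at PBE0-D3(BJ)/def2-SVP//B3LYP-D3(BJ)/def2-SVP in the gas phase; going from B3LYP-D3(BJ)/def2-SVP to PBE0-D3(BJ)/def2-SVP//B3LYP-D3(BJ)/def2-SVP, in electronic energy in the gas phase, lowers the barrier, counted from the separated molecules, by 1.8 kcal/mol. For the two sides of the step the same level has a reaction energy of -59.0 kcal/mol in electronic energy between the separate, relaxed molecules of the two sides at PBE0-D3(BJ)/def2-SVP//B3LYP-D3(BJ)/def2-SVP in the gas phase.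

And with another functional and another basis set at once? Here the calculation finds a 15.3 kcal/mol barrier in electronic energy above the separated molecules at ωB97M-V/def2-TZVP//B3LYP-D3(BJ)/def2-SVP in the gas phase, beside a reaction energy of -49.2 kcal/mol in electronic energy between the separate, relaxed molecules of the two sides at ωB97M-V/def2-TZVP//B3LYP-D3(BJ)/def2-SVP in the gas phase. As for the shift, going from B3LYP-D3(BJ)/def2-SVP to ωB97M-V/def2-TZVP//B3LYP-D3(BJ)/def2-SVP, in electronic energy in the gas phase, raises the barrier, counted from the separated molecules, by 6.5 kcal/mol.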